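Look first at which groups sit on the reacting atoms in `O=C[c:6]1[cH:9][cH:1]o[cH:5]1.FC(F)C[CH:2]=[O:7]>>O=C[C:6]1=[CH:9][C@H:1]2O[C@@H:5]1[C@H:2](CC(F)F)[O:7]2`. In the five-membered ring, an aldehyde group sits on C6, and C6 is next to C5. C5 and C1 each carry one hydrogen and flank the ring oxygen, while C9 joins C1 to C6. In the partner, C2 is the carbonyl carbon, with O7 on it and a methylene group leading to a difluoromethyl end. Which bonds must change? C5-C2 and C1-O7 form, C2-O7 drops to a single bond, and C6-C9 rises to a double bond.

The step drawn here, read from left to right, is a hetero-Diels-Alder reaction of a diene with a heterodienophile.

So what would you expect from these structures alone? The forecaster reasoned that the furan ring would be a poor diene because it would have to surrender its ring stabilisation. It reasoned that the aldehyde on C6 would make the ring less willing still. The forecaster judged the partner's carbonyl to be only mildly activated. On the reaction energy, the forecaster reasoned that two new sigma bonds would bring a gain. It expected the lost ring stabilisation and the bicyclic skeleton to work against that gain. The forecaster expected the step to stay on the downhill side.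

Now to the calculation: unless the sentence names something else, read every energy as electronic energy at ωB97M-V/def2-TZVP on geometries from B3LYP-D3(BJ)/def2-SVP in the gas phase and every barrier as measured from the separated molecules. How high is the saddle point? The calculation places it at a barrier of 24.6 kcal/mol above the separated molecules, in electronic energy at ωB97M-V/def2-TZVP//B3LYP-D3(BJ)/def2-SVP in the gas phase. The blind forecast of 27.0 kcal/mol for the barrier in electronic energy above the separated molecules at ωB97M-V/def2-TZVP//B3LYP-D3(BJ)/def2-SVP in the gas phase lies 2.4 kcal/mol over the calculated value.

That is one number among several for the same saddle point. The next rung of the ladder is a barrier of 26.5 kcal/mol above the separated molecules, in electronic energy with zero-point energy at ωB97M-V/def2-TZVP//B3LYP-D3(BJ)/def2-SVP in the gas phase. The enthalpy of activation is the enthalpy of the saddle point minus that of the separated molecules, with zero-point and thermal terms included. For this step you get a barrier of 25.7 kcal/mol above the separated molecules, in enthalpy at ωB97M-V/def2-TZVP//B3LYP-D3(BJ)/def2-SVP in the gas phase. Free energy comes next, with a barrier of 39.8 kcal/mol above the separated molecules, in free energy (harmonic, 1 atm) at ωB97M-V/def2-TZVP//B3LYP-D3(BJ)/def2-SVP in the gas phase. Treat the low modes after Grimme and you read a barrier of 40.5 kcal/mol above the separated molecules, in free energy (low modes after Grimme, 1 atm) at ωB97M-V/def2-TZVP//B3LYP-D3(BJ)/def2-SVP in the gas phase. Change the standard state and the two become a barrier of 37.9 kcal/mol above the separated molecules, in free energy (harmonic, 1 M) at ωB97M-V/def2-TZVP//B3LYP-D3(BJ)/def2-SVP in the gas phase and a barrier of 38.6 kcal/mol above the separated molecules, in free energy (low modes after Grimme, 1 M) at ωB97M-V/def2-TZVP//B3LYP-D3(BJ)/def2-SVP in the gas phase.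

What happens if you keep the geometries and swap the method? With the saddle point and the minima on both sides kept as optimised at B3LYP-D3(BJ)/def2-SVP, the barrier in electronic energy above the separated molecules in the gas phase comes to 22.3 kcal/mol at B3LYP-D3(BJ)/def2-SVP, 20.8 kcal/mol at B3LYP-D3(BJ)/6-31G(d), 25.6 kcal/mol at B3LYP-D3(BJ)/def2-TZVP, 22.4 kcal/mol at M06-2X/6-31G(d) and 24.6 kcal/mol at ωB97M-V/def2-TZVP. Seen from the geometry's own level, going from B3LYP-D3(BJ)/def2-SVP to B3LYP-D3(BJ)/6-31G(d)//B3LYP-D3(BJ)/def2-SVP, in electronic energy in the gas phase, lowers the barrier, counted from the separated molecules, by 1.5 kcal/mol. Staying with the same functional, going from B3LYP-D3(BJ)/def2-SVP to B3LYP-D3(BJ)/def2-TZVP//B3LYP-D3(BJ)/def2-SVP, in electronic energy in the gas phase, raises the barrier, counted from the separated molecules, by 3.3 kcal/mol. Switching functional as well, going from B3LYP-D3(BJ)/def2-SVP to M06-2X/6-31G(d)//B3LYP-D3(BJ)/def2-SVP, in electronic energy in the gas phase, moves the barrier, counted from the separated molecules, by 0.1 kcal/mol: the two values count as about the same.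

And a continuum around the molecules? At B3LYP-D3(BJ)/def2-SVP, in electronic energy, a conductor-like polarizable continuum model of acetonitrile in place of the gas phase raises the barrier, counted from the separated molecules, by 1.3 kcal/mol. Next, at B3LYP-D3(BJ)/def2-SVP, in electronic energy, the SMD (solvation model based on density) continuum model of acetonitrile in place of the gas phase moves the barrier, counted from the separated molecules, by 0.7 kcal/mol: the two values count as about the same. Then, at B3LYP-D3(BJ)/def2-SVP, in electronic energy, a conductor-like polarizable continuum model of toluene in place of the gas phase moves the barrier, counted from the separated molecules, by 0.7 kcal/mol: the two values count as about the same. Finally, at B3LYP-D3(BJ)/def2-SVP, in electronic energy, the SMD (solvation model based on density) continuum model of toluene in place of the gas phase moves the barrier, counted from the separated molecules, by 0.3 kcal/mol: the two values count as about the same.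

Where does the step lead? The two sides show a -1.1 kcal/mol reaction energy between the separate, relaxed molecules of the two sides, in electronic energy at ωB97M-V/def2-TZVP//B3LYP-D3(BJ)/def2-SVP in the gas phase. The blind forecast of -4.0 kcal/mol for the reaction energy in electronic energy between the separate, relaxed molecules of the two sides at ωB97M-V/def2-TZVP//B3LYP-D3(BJ)/def2-SVP in the gas phase lies 2.9 kcal/mol under the calculated value. The path shows a 3.6 kcal/mol reaction energy between the minima at the two ends of the path, in electronic energy at ωB97M-V/def2-TZVP//B3LYP-D3(BJ)/def2-SVP in the gas phase. It also shows an 8.9 kcal/mol reaction energy between the minima at the two ends of the path, in electronic energy at B3LYP-D3(BJ)/def2-SVP in the gas phase.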